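`CC(C)/[CH:1]=[S+:5]/[O-:9].C[C:8]#[C:2]Br>>CC(C)[C@@H:1]1[S:5][O:9][C:8](C)=[C:2]1Br`

`Fc1c(F)c(F)c(/[CH:1]=[S+:5]/[O-:9])c(F)c1F.C[C:8]#[C:2]Br>>C[C:8]1=[C:2](Br)[C@H:1](c2c(F)c(F)c(F)c(F)c2F)[S:5][O:9]1`

Each of the two reactions drawn here, read from left to right, is a 1,3-dipolar cycloaddition of a sulfine (a thiocarbonyl oxide) to an alkyne.

One group is swapped between the two drawings: the isopropyl member has an isopropyl group on C1 of the sulfine, and the pentafluorophenyl member has a pentafluorophenyl group on that carbon, a benzene ring whose other five positions all carry fluorine. Everything else in the two drawings is the same. In each sulfine, C1 also holds one hydrogen and is double-bonded to S5, which has a positive formal charge. S5 is in turn bonded to O9, which has a negative formal charge. The partner in both reactions is a small bromoalkyne: C2 carries the bromine, C8 carries a methyl group, and a triple bond joins the two.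

Two new bonds form, C1-C2 at the carbon end of the sulfine and O9-C8 at the oxygen end. So the carbon of the sulfine joins the alkyne carbon with the bromine, and the oxygen joins the alkyne carbon with the methyl group. No bond breaks in the drawing. C1-S5 drops to a single bond, and C2-C8 drops to a double bond. The changed group sits directly on C1, an atom that takes on a new bond.

Each product is a neutral five-membered ring of C1, S5, O9, C8 and C2. Its one ring double bond lies between the carbons bearing the bromine and the methyl group, and C1 is a stereocentre holding the hydrogen and the changed group.

A gap is called only where it is larger than 1.0 kcal/mol; a barrier means, for both members, the height above the separated molecules; the kind of energy and the medium stay the same throughout: electronic energy, in the gas phase; one set of geometries, from B3LYP-D3(BJ)/def2-SVP, serves both levels.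

The isopropyl member's barrier stands at 9.5 kcal/mol and the pentafluorophenyl member's at 9.0 kcal/mol at B3LYP-D3(BJ)/def2-SVP: the two lie 0.5 kcal/mol apart, too close to call.

At ωB97M-V/def2-TZVP the barrier is 20.1 kcal/mol for the isopropyl member and 18.9 kcal/mol for the pentafluorophenyl member: the two lie 1.2 kcal/mol apart, and the pentafluorophenyl member has the lower barrier.

The barriers move by +10.6 kcal/mol for the isopropyl member and by +9.9 kcal/mol for the pentafluorophenyl member between B3LYP-D3(BJ)/def2-SVP and ωB97M-V/def2-TZVP; taken as the pentafluorophenyl member's barrier less the isopropyl member's, the gap is -0.5 kcal/mol at B3LYP-D3(BJ)/def2-SVP and -1.2 kcal/mol at ωB97M-V/def2-TZVP, a move of 0.7 kcal/mol.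

For the 562 pairs counted in this class, which 457 reactions make up, a barrier's move has a median size of 10.3 kcal/mol, a gap's move one of 0.5 kcal/mol, and eight of ten gaps move by no more than 1.1 kcal/mol; among the 276 pairs with a called gap at B3LYP-D3(BJ)/def2-SVP the order is the same at ωB97M-V/def2-TZVP for 214, the other way round for none and too close to call for 62; the count holds this pair too.

As for a further pair of this class, the estimate of the gap at ωB97M-V/def2-TZVP is the gap at B3LYP-D3(BJ)/def2-SVP, to within 1.1 kcal/mol in eight cases of ten; the barriers themselves move at least twice as far: 10.3 kcal/mol in the median against 0.5 kcal/mol; these numbers are on the change of level alone, not on how true either level is.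

This pair's gap moves by 0.7 kcal/mol, within the 1.1 kcal/mol that eight of ten keep; too close to call at B3LYP-D3(BJ)/def2-SVP, the pair's order is called at ωB97M-V/def2-TZVP: the pentafluorophenyl member has the lower barrier.

How often such an estimate holds was counted on some computed cases of the class; for further cases it may hold less often.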